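`COC(=O)[N:6]=[N+:4]=[N-:9].CC(=O)N(C)[CH:7]=[CH2:5]>>COC(=O)[N:6]1[N:4]=[N:9][C@H:7](N(C)C(C)=O)[CH2:5]1`

`COC(=O)[N:6]=[N+:4]=[N-:9].O=C[CH:7]=[CH2:5]>>COC(=O)[N:6]1[N:4]=[N:9][C@@H:7](C=O)[CH2:5]1`

The two reactions drawn here belong to one class: read from left to right, each is a 1,3-dipolar cycloaddition of an azide to an alkene.

The azide is the same in both reactions: a chain of three nitrogens, N6, N4 and N9, with a methyl ester group whose carbonyl carbon is bonded straight to N6. N9 is the outer nitrogen and carries nothing else. The other partner in each case is an alkene with the double bond C5-C7, where C5 is a bare methylene end and C7 carries one hydrogen and the group that varies. Two new bonds form in each reaction, N6-C5 and N9-C7, and they tie the two outer nitrogens of the azide to the two alkene carbons. No bond breaks outright. C5-C7 drops to a single bond, and N6-N4 drops to a single bond as well. In the acetyl(methyl)amino member, the group on C7 is an amide nitrogen bearing a methyl and an acetyl group; in the formyl member, it is an aldehyde group attached through its carbon. In each member the group stands directly on C7, an atom that gains a bond. Each product is a five-membered ring of N6, N4, N9, C7 and C5, with the double bond N4-N9, the ester group on N6 and the varied group on C7.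

One set of geometries, from B3LYP-D3(BJ)/def2-SVP, serves both levels; both members' barriers are counted from the separated molecules; electronic energy and the gas phase hold for every barrier here; gaps of 1.0 kcal/mol or less are left uncalled.

The acetyl(methyl)amino member's barrier stands at 18.0 kcal/mol and the formyl member's at 11.2 kcal/mol at B3LYP-D3(BJ)/def2-SVP, a gap of 6.8 kcal/mol with the formyl member as the lower.

The barriers at ωB97M-V/def2-TZVP are 25.1 kcal/mol for the acetyl(methyl)amino member and 18.6 kcal/mol for the formyl member; the gap is 6.5 kcal/mol, and the lower barrier is the formyl member's.

The change from B3LYP-D3(BJ)/def2-SVP to ωB97M-V/def2-TZVP moves the acetyl(methyl)amino member's barrier by +7.1 kcal/mol and the formyl member's by +7.4 kcal/mol: the gap (the formyl member's barrier less the acetyl(methyl)amino member's) goes from -6.8 kcal/mol to -6.5 kcal/mol and so moves by 0.3 kcal/mol.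

For the 490 pairs counted in this class, which 505 reactions make up, barriers move by 6.2 kcal/mol in the median, gaps by 0.4 kcal/mol, each taken without its sign; in eight of ten pairs the gap moves by 0.8 kcal/mol at most; 278 of the pairs have a gap that is called at B3LYP-D3(BJ)/def2-SVP: at ωB97M-V/def2-TZVP the order is kept in 240 of these, turned round in none and too close to call in 38; the count holds this pair too.

For a further pair of this class, take the gap at B3LYP-D3(BJ)/def2-SVP as the estimate of the gap at ωB97M-V/def2-TZVP, usually to within 0.8 kcal/mol; a single barrier is another matter: its median move, 6.2 kcal/mol, is at least twice the gap's, 0.4 kcal/mol; these numbers leave aside how near either level comes to the truth.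

This pair's gap moves by 0.3 kcal/mol, within the 0.8 kcal/mol that eight of ten keep; the pair's order holds: the formyl member has the lower barrier at B3LYP-D3(BJ)/def2-SVP and at ωB97M-V/def2-TZVP.

How often such an estimate holds was counted on some computed cases of the class; for further cases it may hold less often.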